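`C[n:9]1[n:5][n:4][c:6](-c2ccc(-c3ccc(C(F)(F)F)cc3)o2)[n:3]1`

Let us look at what is drawn. A methyl group sits on N9, and C6 carries a furan ring that in turn bears a phenyl ring with a trifluoromethyl group. N3 stands between C6 and N9 in a five-membered ring of four nitrogens and one carbon, and N4 and N5 carry no substituent. We write the step out as `C[n:9]1[n:5][n:4][c:6](-c2ccc(-c3ccc(C(F)(F)F)cc3)o2)[n:3]1>>C[N-:9][N+:3]#[C:6]c1ccc(-c2ccc(C(F)(F)F)cc2)o1.[N:5]#[N:4]`. As drawn, from left to right, this step is a loss of dinitrogen from a 2,5-disubstituted tetrazole to a nitrile imine. C6-N4 and N9-N5 break. That frees N5 and N4 as dinitrogen, and the methyl group, N9, N3, C6 and the furan ring stay in one fragment.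

How high is the climb? The forecaster reasoned that the ring is well delocalized. It argued that the cost comes from breaking two ring bonds before the nitrogen triple bond has formed. The forecaster expected the methyl group and the furan ring to help only mildly, and it thought the trifluoromethyl group too distant to matter much. For the far end of the path, the forecaster reasoned that the product side would gain the strong triple bond of dinitrogen. It expected that gain to be outweighed by the lost ring delocalization and the charge-separated dipole, so that the step would end uphill.

Now we need a convention for the numbers. Barriers are counted from the reactant at its lowest located minimum; unless something else is named they are given in electronic energy, in the gas phase, at ωB97M-V/def2-TZVP//B3LYP-D3(BJ)/def2-SVP. The calculation gives a 51.8 kcal/mol barrier in electronic energy above the reactant at its lowest located minimum at ωB97M-V/def2-TZVP//B3LYP-D3(BJ)/def2-SVP in the gas phase. The blind forecast of 42.0 kcal/mol for the barrier in electronic energy above the reactant at its lowest located minimum at ωB97M-V/def2-TZVP//B3LYP-D3(BJ)/def2-SVP in the gas phase was 9.8 kcal/mol too low.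

Next we vary the level of theory on the board. The barrier in electronic energy above the reactant at its lowest located minimum in the gas phase, always with the saddle point and the minima on both sides as optimised at B3LYP-D3(BJ)/def2-SVP, comes to 43.8 kcal/mol at B3LYP-D3(BJ)/def2-SVP, 42.3 kcal/mol at B3LYP-D3(BJ)/6-31G(d), 40.2 kcal/mol at B3LYP-D3(BJ)/def2-TZVP, 52.0 kcal/mol at ωB97X-D/def2-TZVP and 51.8 kcal/mol at ωB97M-V/def2-TZVP. Let us take the shifts one at a time. Set against B3LYP-D3(BJ)/def2-SVP, B3LYP-D3(BJ)/6-31G(d)//B3LYP-D3(BJ)/def2-SVP lowers the barrier, counted from the reactant at its lowest located minimum, by 1.5 kcal/mol, both in electronic energy in the gas phase. Next, set against B3LYP-D3(BJ)/def2-SVP, B3LYP-D3(BJ)/def2-TZVP//B3LYP-D3(BJ)/def2-SVP lowers the barrier, counted from the reactant at its lowest located minimum, by 3.6 kcal/mol, both in electronic energy in the gas phase. The third entry on our board is this: set against B3LYP-D3(BJ)/def2-SVP, ωB97X-D/def2-TZVP//B3LYP-D3(BJ)/def2-SVP raises the barrier, counted from the reactant at its lowest located minimum, by 8.2 kcal/mol, both in electronic energy in the gas phase.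

The continuum models come last. Going from the gas phase to a conductor-like polarizable continuum model of toluene at B3LYP-D3(BJ)/def2-SVP, in electronic energy, raises the barrier, counted from the reactant at its lowest located minimum, by 1.9 kcal/mol. With the second model, going from the gas phase to the SMD (solvation model based on density) continuum model of toluene at B3LYP-D3(BJ)/def2-SVP, in electronic energy, raises the barrier, counted from the reactant at its lowest located minimum, by 2.7 kcal/mol. We turn to the other solvent. Going from the gas phase to a conductor-like polarizable continuum model of acetonitrile at B3LYP-D3(BJ)/def2-SVP, in electronic energy, raises the barrier, counted from the reactant at its lowest located minimum, by 3.4 kcal/mol. Its second model completes the set: going from the gas phase to the SMD (solvation model based on density) continuum model of acetonitrile at B3LYP-D3(BJ)/def2-SVP, in electronic energy, raises the barrier, counted from the reactant at its lowest located minimum, by 4.4 kcal/mol.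

Where does the step lead? The path ends with a reaction energy in electronic energy between the minima at the two ends of the path at ωB97M-V/def2-TZVP//B3LYP-D3(BJ)/def2-SVP in the gas phase that comes to 24.1 kcal/mol. We also note a reaction energy in electronic energy between the minima at the two ends of the path at B3LYP-D3(BJ)/def2-SVP in the gas phase that comes to 21.8 kcal/mol. We write down a reaction energy in electronic energy between the separate, relaxed molecules of the two sides at ωB97M-V/def2-TZVP//B3LYP-D3(BJ)/def2-SVP in the gas phase that comes to 25.4 kcal/mol. The blind forecast of 17.0 kcal/mol for the reaction energy in electronic energy between the separate, relaxed molecules of the two sides at ωB97M-V/def2-TZVP//B3LYP-D3(BJ)/def2-SVP in the gas phase was 8.4 kcal/mol too low.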